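The isopropyl member: `CC(C)[C@H:8]1[CH:1]=[N:2][CH2:3]1>>CC(C)/[CH:8]=[CH:1]/[N:2]=[CH2:3]`. The cyclopropyl member: `C1CC1[C@H:8]1[CH:1]=[N:2][CH2:3]1>>C1CC1/[CH:8]=[CH:1]/[N:2]=[CH2:3]`.

The two reactions drawn here belong to one class: read from left to right, each is a four-electron ring opening of a 1-azetine.

Same in both: the reactant is a four-membered ring of one nitrogen and three carbons, with one double bond in it. Going round the ring, C1 is double-bonded to N2, N2 is singly bonded to the methylene carbon C3, C3 is bonded to C8, and C8 closes the ring back to C1. C8 carries one hydrogen and the substituent. One bond breaks, C8-C3, and the ring opens; no bond forms between atoms that were apart. C1-N2 drops to a single bond, N2-C3 rises to a double bond, and C8-C1 rises to a double bond. The one group that differs stands directly on C8, a reacting atom: an isopropyl group in the isopropyl member, a cyclopropyl group in the cyclopropyl member. Both products are open chains: C3 is a methylene end on N2, N2 is singly bonded to C1, and C1 is double-bonded to C8, which bears the group and one hydrogen.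

The level B3LYP-D3(BJ)/def2-SVP and the gas phase hold for every barrier here; one set of geometries, from B3LYP-D3(BJ)/def2-SVP, serves both kinds of energy, and the harmonic frequencies come from there too; a gap is called only where it is larger than 1.0 kcal/mol; for either member a barrier is the height above the reactant at its lowest located minimum; 298.15 K and 1 atm, ideal gas, are the conditions of the free energies.

The isopropyl member's barrier stands at 33.2 kcal/mol and the cyclopropyl member's at 30.4 kcal/mol in electronic energy, a gap of 2.8 kcal/mol with the cyclopropyl member as the lower.

For the isopropyl member the barrier in free energy is 30.9 kcal/mol, for the cyclopropyl member it is 28.6 kcal/mol; the cyclopropyl member's is the lower by 2.3 kcal/mol.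

From electronic energy to free energy the isopropyl member's barrier moves by -2.3 kcal/mol and the cyclopropyl member's by -1.8 kcal/mol: the gap (the cyclopropyl member's barrier less the isopropyl member's) goes from -2.8 kcal/mol to -2.3 kcal/mol and so moves by 0.5 kcal/mol.

Across 399 counted pairs of 336 reactions in this class, the median size of a barrier's move is 1.6 kcal/mol, that of a gap's move 0.3 kcal/mol; 0.7 kcal/mol or less holds for eight of ten gaps; of the 266 pairs whose gap is called in electronic energy, the order is kept in free energy by 251, turned round by none and too close to call for 15; this pair is among those counted.

If a further pair of this class is in question, take the gap in electronic energy as the estimate of the gap in free energy, usually to within 0.7 kcal/mol; against a gap's 0.3 kcal/mol, a barrier's own median move is 1.6 kcal/mol: twice as much or more; these numbers are on the change of the kind of energy alone, not on how true the harmonic treatment is.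

This pair's gap moves by 0.5 kcal/mol, within the 0.7 kcal/mol that eight of ten keep; the order of the two holds, with the cyclopropyl member the lower in electronic energy as in free energy.

How often such an estimate holds was counted on some computed cases of the class; for further cases it may hold less often.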